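`CCc1ccccc1-[c:7]1[n:6][n:8][n:4](C)[n:9]1`

Two bonds have to break, C7-N6 and N4-N8, in `CCc1ccccc1-[c:7]1[n:6][n:8][n:4](C)[n:9]1>>CCc1ccccc1[C:7]#[N+:9][N-:4]C.[N:6]#[N:8]`. As drawn, from left to right, this step is a loss of dinitrogen from a 2-substituted tetrazole to a nitrile imine.

The starting molecule has a five-membered ring of one carbon and four nitrogens. Read round from the carbon, the ring runs C7, N6, N8, N4, N9 and closes back onto C7. C7 carries a benzene ring, and the ring carbon next to the point of attachment bears an ethyl group. N4 carries a methyl group. The two breaks open the tetrazole at two places and take out N6 and N8 as one unit. That unit is the smaller product, dinitrogen, with N8-N6 drawn as a triple bond. The larger product is an open chain that runs from the ethylphenyl ring through C7, N9 and N4 to the methyl group. Every bond on the product side joins atoms that are already neighbours in the tetrazole, and the new feature is in the drawn bond orders: C7-N9 is a triple bond, like N8-N6. In the chain, N9 carries a formal positive charge and N4 a formal negative charge.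

Electronic energies in the gas phase are used throughout; reaction energies are differences between the separate, relaxed molecules of the two sides; both levels are run on one set of geometries, from B3LYP-D3(BJ)/def2-SVP. From B3LYP-D3(BJ)/def2-SVP to B3LYP-D3(BJ)/def2-TZVP this step's reaction energy goes from 25.4 kcal/mol to 17.5 kcal/mol, a shift of -7.9 kcal/mol. Within the class, over 274 counted steps, the median shift is -7.1 kcal/mol and eight of ten fall between -7.6 kcal/mol and -6.4 kcal/mol; this step, one of those counted, lies under that span. As to a further step of the class, the reaction energy at B3LYP-D3(BJ)/def2-TZVP is estimated as the one at B3LYP-D3(BJ)/def2-SVP less 7.1 kcal/mol, allowing 0.7 kcal/mol, that span's farthest reach from its median; the margin tells how well the one level can stand in for the other in this class, not how accurate either is. On this step: 25.4 kcal/mol less 7.1 kcal/mol gives 18.3 kcal/mol; at B3LYP-D3(BJ)/def2-TZVP the calculation gives 17.5 kcal/mol; the difference, 0.8 kcal/mol, is outside the margin.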